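The bonds to be made and broken are named by the atom labels of the reaction as drawn: `C[Si](C)(C)Oc1ccc[c:7](-[c:2]2[n:8][o:3][c:4](=O)[o:9]2)c1>>C[Si](C)(C)Oc1ccc[c:7]([N:8]=[C:2]=[O:9])c1.O=[C:4]=[O:3]`. The step drawn here, read from left to right, is a loss of carbon dioxide from a dioxazolone to an isocyanate (the Lossen type). One bond forms, C7-N8, and three break: C7-C2, N8-O3 and C4-O9. The reactant, `C[Si](C)(C)Oc1ccc[c:7](-[c:2]2[n:8][o:3][c:4](=O)[o:9]2)c1`, is built on a benzene ring with two substituents in a meta relation. One substituent is a trimethylsilyloxy group, joined through its oxygen to a ring carbon, with three methyl groups on silicon. The other is the five-membered dioxazolone ring, attached through C2 to the aryl carbon C7. Going round this ring from C2, the atoms are N8, O3, C4 and O9. C2 has C7, N8 and O9 as neighbours. N8 stands between C2 and O3 and carries no substituent. C4 stands between O3 and O9 and carries a carbonyl oxygen outside the ring. Both ring positions next to C7 carry hydrogen. C7-C2 breaks and C7-N8 forms, which moves the aryl carbon C7 from C2 to the neighbouring ring atom N8. N8-O3 and C4-O9 both break, which opens the five-membered ring into two fragments. C2-O9 rises to a double bond, and O3-C4 rises to a double bond. The new isocyanate, `C[Si](C)(C)Oc1ccc[c:7]([N:8]=[C:2]=[O:9])c1`, has N8 on C7 and a linear chain of N8, C2 and O9 as drawn. The second product, `O=[C:4]=[O:3]`, is C4 with O3 and the former carbonyl oxygen. Electronic energies in the gas phase, barriers from the reactant at its lowest located minimum; both levels on geometries from B3LYP-D3(BJ)/def2-SVP. This step's barrier is 42.5 kcal/mol at B3LYP-D3(BJ)/def2-SVP and 38.1 kcal/mol at B3LYP-D3(BJ)/def2-TZVP: it moves by -4.4 kcal/mol. The 132 steps of its class computed alike show -3.9 kcal/mol in the median for that change, eight of ten between -4.5 kcal/mol and -3.1 kcal/mol: this step lies inside that span. For a next step of this class computed alike: add the class's median to the barrier at B3LYP-D3(BJ)/def2-SVP and allow for 0.8 kcal/mol: so near the sum came to the barrier at B3LYP-D3(BJ)/def2-TZVP in eight of ten or more of these steps. For this step too the sum came within the allowance: 38.6 kcal/mol, 0.5 kcal/mol from its barrier at B3LYP-D3(BJ)/def2-TZVP. On the same geometries the more reliable ωB97M-V/def2-TZVP gives this step a barrier of 45.5 kcal/mol.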